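Substituents at the reacting atoms, as drawn, come first in these notes. The alkene `CO[C:2](C)=[CH2:5]` has a methoxy group and a methyl group, both on C2, and C5 is a plain methylene end with two hydrogens. The ylide `[CH:8]#[N+:1][CH2-:7]` has no carbon substituents at all: C8 carries one hydrogen, C7 carries two, and N1 stands between them with nothing else on it. Formal charges in that drawing: plus on N1, minus on C7. The product is `CO[C@@:2]1(C)[CH:8]=[N:1][CH2:7][CH2:5]1`. The step drawn here, read from left to right, is a 1,3-dipolar cycloaddition of a nitrile ylide to an alkene.

Now the bookkeeping, so I can redraw this later from memory. Two bonds form, and both run between the two molecules. C8-C2 forms, joining the ylide carbon that bears one hydrogen to the alkene carbon that bears the methoxy and methyl groups. C7-C5 forms, joining the methylene carbon of the ylide to the methylene end of the alkene. C2-C5 drops to a single bond, and C8-N1 drops from a triple to a double bond. Nothing is marked as breaking in this step, so every atom of both molecules stays in the one product.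

Walking round the product ring from the alkene side gives C2, C8, N1, C7, C5, and C5 is bonded back to C2. The product holds a five-membered ring with one nitrogen in it, and it carries no formal charges. The ring's double bond is drawn at N1, which still has no substituent of its own. C8 keeps its one hydrogen, and C7 and C5 are now neighbouring ring methylenes with two hydrogens each. C2 ends up with four neighbours: the methoxy oxygen, the methyl carbon, C8 and C5. It is the one stereocentre in the drawing. The methoxy and methyl groups stay on C2 throughout, and neither takes part in the bond changes listed here.

Note the pairing as drawn: C2 goes with C8, and C5 goes with C7. Question for the path: how far have C8-C2 and C7-C5 come at the saddle point, and where does this step stand in its class?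

A bond's progress is the share made of its change in Wiberg bond order from end to end of the path; the energies, electronic, in the gas phase, at B3LYP-D3(BJ)/def2-SVP, count from the complex of the two partners. This step's barrier is 16.1 kcal/mol and its reaction energy -57.4 kcal/mol. The saddle point in numbers: C8-C2 2.45 Å (bond order 0.23) and C7-C5 2.37 Å (bond order 0.29). On the mean the two forming bonds have come 27% of their way at the saddle point; the 166 steps of its class computed alike show a median of 23%, eight of ten between 17% and 27%: this step lies at the upper edge of that span, within a point of its end. Halved at the median of their reaction energies, -61.9 kcal/mol, these steps show a median of 22% at the saddle points of the more downhill half and of 24% in the other half: in this class the bonds have come less far at the saddle points of the more downhill steps; this step is of the less downhill half. Three classes computed alike, in the order of their median reaction energies, each with that median and with the median of how far the bonds have come at its saddle points: this step's own class, 166 steps: -61.9 kcal/mol, 23%; 90 steps of the kind a Wolff rearrangement: -23.2 kcal/mol, 40%; 143 steps of the kind a [2+2] cycloreversion of a beta-lactone to a ketene and a carbonyl compound: +25.4 kcal/mol, 62%. In this step's class the bonds have come within 6 points of the class's median in eight of ten or more of the steps: so much to allow for on a next step of the class; less far the more downhill that next step is. B3LYP-D3(BJ)/def2-SVP puts this step's reaction energy too high: on the same geometries ωB97M-V/def2-TZVP gives -65.8 kcal/mol. At ωB97M-V/def2-TZVP the median reaction energy for this step's class would be about -70 kcal/mol in place of -61.9 kcal/mol. At ωB97M-V/def2-TZVP the median reaction energy for the Wolff rearrangement would be about -33 kcal/mol in place of -23.2 kcal/mol.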